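What does trading a methoxymethyl group for a 3-furyl group on the aldehyde do to this reaction? I start from the drawing of the 3-furyl case: `C1CC12[CH:3]=[CH:1][CH:7]=[CH:6]2.c1cc(C[CH:5]=[O:8])co1>>c1cc(C[C@H:5]2[C@H:3]3C4(CC4)[C@H:6]([CH:7]=[CH:1]3)[O:8]2)co1`. The diene is `C1=CC2(C=C1)CC2`. Its five-membered ring shares one carbon with a three-membered ring. The two aldehydes are `O=CCc1ccoc1` and `COCCC=O`.

I read the atoms. C3 of the diene bonds to the carbonyl carbon C5, and C6 bonds to the carbonyl oxygen O8. Those are the two bonds that form. C5-O8 drops to a single bond. C3-C1 and C7-C6 each drop to a single bond, and C1-C7 rises to a double bond.

Now the change itself. C5 carries a methylene in both aldehydes, and the changed group hangs on that methylene. The group stands on no atom that gains a bond, but on a neighbour of one.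

Three questions are open. Does the barrier move? Does either new bond sit differently at the transition state? Does the end of the step shift?

I take the barrier now. The setting, unless another is named: electronic energy, ωB97M-V/def2-TZVP//B3LYP-D3(BJ)/def2-SVP, the gas phase, with a barrier measured from the separated molecules. Each member's transition state is the exo one; the endo paths are not compared here. For this pair, from the methoxymethyl member to the 3-furyl member the barrier in electronic energy above the separated molecules at ωB97M-V/def2-TZVP//B3LYP-D3(BJ)/def2-SVP in the gas phase goes down by 2.5 kcal/mol, from 26.3 kcal/mol to 23.8 kcal/mol.

Next, the transition states. C5 bears the chain. I ask about C3-C5, then C6-O8. To judge how far each bond has come, I need a scale: the bond orders are of Wiberg's kind, in the IAO basis, at B3LYP-D3(BJ)/def2-SVP. I look at one member, then the other. C3-C5 is further along than C6-O8 at the transition state of the methoxymethyl member. In the other case, at the transition state of the 3-furyl member, C6-O8 is less advanced than C3-C5.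

I place each saddle point on its path, and the transition state is central in both members. Then I set lengths and progress side by side: the two members are about the same in the C3-C5 distance, the C6-O8 distance, the mean share of their change in bond order that the two forming bonds have made and the synchronicity, all at the transition state.

Where does the step end? In the calculation, the reaction energy in electronic energy between the separate, relaxed molecules of the two sides at ωB97M-V/def2-TZVP//B3LYP-D3(BJ)/def2-SVP in the gas phase for the methoxymethyl member, -7.5 kcal/mol, and that for the 3-furyl member, -8.4 kcal/mol, are about the same.

I return to the barrier a last time: the barrier in electronic energy above the separated molecules at B3LYP-D3(BJ)/def2-SVP in the gas phase for the methoxymethyl member, 23.2 kcal/mol, is higher than that for the 3-furyl member, 20.2 kcal/mol.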